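The bonds to be made or changed in `C/[C:6](O)=[C:4](/N)[CH:9]=[O:5]>>C[C@@:6]1(O)[O:5][CH:9]=[C:4]1N` are C6-O5, C6-C4, C4-C9 and C9-O5. A carbon-oxygen bond forms, a carbon-carbon single bond becomes a double bond, a carbon-carbon double bond becomes a single bond and a carbon-oxygen double bond becomes a single bond: this step and the other members of its class, steps that start from one molecule, taken from a public data set and computed anew, share this pattern of bonds. The sorting looks at the changing bonds and at which of them share an atom, at nothing beyond in the molecule; the members hold up to 9 non-hydrogen atoms. The reactant is an open-chain enol. C6 carries a methyl group and a hydroxyl group and is double-bonded to C4; C4 carries an amino group and is singly bonded to C9, an aldehyde carbon with one hydrogen, double-bonded to O5. As drawn, the methyl group on C6 and the amino group on C4 lie on opposite sides of the C6-C4 double bond. C6 stands at one end of the stretch C6, C4, C9, O5 and O5 at the other, so a bond between the two ends closes a ring. C6-O5 forms, C6-C4 drops to a single bond, C4-C9 rises to a double bond and C9-O5 drops to a single bond. New in the product is a four-membered ring, with O5 bridging C6 and C9 as an ether oxygen and the ring double bond at C4-C9. C6 now bears methyl, hydroxyl, O5 and C4, four different neighbours, and is drawn as a stereocentre. The geometries come from B3LYP-D3(BJ)/def2-SVP; the barriers, electronic energies in the gas phase, count from the minimum at the reactant end of the path. 45.9 kcal/mol at B3LYP/def2-SVP, 46.0 kcal/mol at B3LYP-D3(BJ)/def2-SVP: this step's barrier moves by +0.1 kcal/mol between the two. The class's own record, 123 steps computed alike: a median move of +0.3 kcal/mol, eight of ten from -0.2 kcal/mol to +0.7 kcal/mol: this step lies inside that span. In the median the class hardly moves, by +0.3 kcal/mol: what matters is the allowance; what carries over to a next step computed alike is the barrier at B3LYP/def2-SVP plus the class's median, with an allowance of 0.5 kcal/mol, as an estimate of the barrier at B3LYP-D3(BJ)/def2-SVP: of the steps counted, eight of ten or more bear that out. With nothing added this step's barriers at B3LYP/def2-SVP and at B3LYP-D3(BJ)/def2-SVP lie 0.1 kcal/mol apart; the class's median added gives a sum of 46.2 kcal/mol, 0.2 kcal/mol away: within the allowance; on this step the median added makes the miss larger, not smaller. This step is itself among the 123 steps counted.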